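`CC(=O)[N-:3][N+:5](C)=[CH2:4].Br[C:6]#[CH:1]`

Bonds to be made, bonds to be broken: what does this case ask of the atoms C4, C6, N3 and C1? Read it off the reaction as drawn: `CC(=O)[N-:3][N+:5](C)=[CH2:4].Br[C:6]#[CH:1]>>CC(=O)[N:3]1[N:5](C)[CH2:4][C:6](Br)=[CH:1]1`. As drawn, from left to right, this step is a 1,3-dipolar cycloaddition of an azomethine imine to an alkyne.

Take the left-hand molecule, `CC(=O)[N-:3][N+:5](C)=[CH2:4]`. You have a chain of three atoms: N3, N5 and C4. N3 carries the formal negative charge and an acetyl group. N5, in the middle, carries the formal positive charge and a methyl group; a single bond joins it to N3 and a double bond joins it to C4. C4 is a methylene end, with two hydrogens. And the partner, `Br[C:6]#[CH:1]`? It is an alkyne of two carbons: C6 bears a bromine, C1 bears a hydrogen, and a triple bond joins them.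

Which atoms of the alkyne do the two ends of the chain meet? Two bonds form. C4-C6 joins the methylene end to the carbon that bears the bromine, and N3-C1 joins the nitrogen that bears the acetyl group to the carbon that bears the hydrogen. C4-N5 drops to a single bond. C6-C1 goes from a triple bond to a double bond. And what is broken outright? Nothing: every atom keeps the neighbours it had and gains the new ones.

What you get is `CC(=O)[N:3]1[N:5](C)[CH2:4][C:6](Br)=[CH:1]1`, with a new five-membered ring of N3, N5, C4, C6 and C1. It carries no formal charges, and it has the acetyl group on N3, the methyl group on N5 and the bromine on C6.

In this class two molecules meet at the saddle point; level, geometries and harmonic frequencies: B3LYP-D3(BJ)/def2-SVP, gas phase; both barriers count from the separated molecules. Added here is the change in zero-point energy, the energy that a molecule's vibrations keep even at absolute zero. The barrier goes from 7.2 kcal/mol in electronic energy to 8.0 kcal/mol with zero-point energy: by +0.8 kcal/mol. Over 54 counted reactions of the class: a median of +1.0 kcal/mol, +0.7 kcal/mol to +1.2 kcal/mol for four in five. For a further reaction of the class: its electronic barrier plus 1.0 kcal/mol, margin 0.3 kcal/mol: enough in at least four of five counted reactions. This reaction's own sum, 8.2 kcal/mol, misses the computed 8.0 kcal/mol by 0.2 kcal/mol: inside the margin.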